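What sits on the reacting atoms? The two partners are `FC(F)[C:4]#[N+:8][S-:7]` and `C/[N:3]=[CH:1]/CCC#N`. In the nitrile sulfide, C4 carries a difluoromethyl group and is triply bonded to N8, which has a formal positive charge, and S7 on N8 has a formal negative charge. In the imine, N3 bears a methyl group and is double-bonded to C1, and C1 carries one hydrogen and a chain of two methylene units ending in a cyano group.

Which bonds have to change? The product as drawn is `C[N:3]1[S:7][N:8]=[C:4](C(F)F)[C@H:1]1CCC#N`. Two bonds form, C4-C1 and S7-N3, and a ring closes through C1, C4, N8, S7 and N3. C1-N3 drops to a single bond, and C4-N8 is drawn double in the product. The step drawn here, read from left to right, is a 1,3-dipolar cycloaddition of a nitrile sulfide to an imine. This way round is one of two ways in which these two partners could add; calculation alone does not settle which way such partners take in an experiment.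

How high is the barrier to this ring closure, and how far does the number differ from level to level? The saddle point and the minima on both sides were optimised at B3LYP-D3(BJ)/def2-SVP, and M06-2X/def2-TZVP and ωB97X-D/def2-TZVP are single points on those geometries. Here the level is B3LYP-D3(BJ)/def2-SVP in the gas phase, energies are told in electronic energy and a barrier is measured from the separated molecules, save where something else is named.

What does a change of level do to the barrier? From B3LYP-D3(BJ)/def2-SVP to M06-2X/def2-TZVP//B3LYP-D3(BJ)/def2-SVP the barrier, counted from the separated molecules, rises by 6.8 kcal/mol; both barriers are in electronic energy in the gas phase. Turning to the remaining level, from B3LYP-D3(BJ)/def2-SVP to ωB97X-D/def2-TZVP//B3LYP-D3(BJ)/def2-SVP the barrier, counted from the separated molecules, rises by 8.3 kcal/mol; both barriers are in electronic energy in the gas phase.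

And the barriers themselves? On the geometries optimised at B3LYP-D3(BJ)/def2-SVP, the saddle point's and those of the minima on both sides, the barrier in electronic energy above the separated molecules in the gas phase comes to 6.4 kcal/mol at B3LYP-D3(BJ)/def2-SVP, 13.2 kcal/mol at M06-2X/def2-TZVP and 14.7 kcal/mol at ωB97X-D/def2-TZVP.

Now the ring product against the two partners. The calculation arrives at a reaction energy of -38.1 kcal/mol at B3LYP-D3(BJ)/def2-SVP in the gas phase, in electronic energy, between the separate, relaxed molecules of the two sides. Beside it stands a reaction energy of -42.3 kcal/mol at M06-2X/def2-TZVP//B3LYP-D3(BJ)/def2-SVP in the gas phase, in electronic energy, between the separate, relaxed molecules of the two sides. With the remaining level comes a reaction energy of -42.9 kcal/mol at ωB97X-D/def2-TZVP//B3LYP-D3(BJ)/def2-SVP in the gas phase, in electronic energy, between the separate, relaxed molecules of the two sides.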